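`FC(F)[C+]([CH:9]=[CH2:1])[CH:3]=[CH2:4]>>FC(F)C1=[CH:3][CH2:4][CH2:1][CH+:9]1`

`c1cc([C+]([CH:9]=[CH2:1])[CH:3]=[CH2:4])co1>>c1cc(C2=[CH:3][CH2:4][CH2:1][CH+:9]2)co1`

As drawn, from left to right, either reaction is a 4 pi electrocyclic ring closure of a pentadienyl cation.

Both reactions share one five-carbon chain: C1, C9, an unlabelled central carbon, C3 and C4. The central carbon carries the formal positive charge, and two vinyl arms branch from it: C9 is double-bonded to the methylene end C1, and C3 is double-bonded to the methylene end C4. In the difluoromethyl member and the 3-furyl member alike, the two methylene ends join: C1-C4 forms, and no bond breaks. C1-C9 drops to a single bond, and C3-C4 drops to a single bond. The central carbon takes up a double bond to C3, and the formal positive charge stands on C9 in the product. Each product contains a five-membered carbon ring with one double bond and one cationic carbon. The two members differ in one group on the central carbon: a difluoromethyl group in the difluoromethyl member, and a furan ring bound through carbon in the 3-furyl member. The central carbon is no end of C1-C4: C9 separates it from C1, and C3 separates it from C4. In each product, the group stands on the ring carbon of the double bond, next to the cationic C9.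

Electronic energy and the level B3LYP-D3(BJ)/def2-SVP apply to every barrier here; which barrier is the lower is said only for gaps over 1.0 kcal/mol; either member's barrier starts from the reactant at its lowest located minimum; one set of geometries, from the gas phase, serves both media. In the gas phase, the difluoromethyl member has a barrier of 6.1 kcal/mol and the 3-furyl member one of 16.1 kcal/mol: the difluoromethyl member has the lower barrier, by 10.0 kcal/mol. The difluoromethyl member comes to a barrier of 3.3 kcal/mol in a conductor-like polarizable continuum model of acetonitrile, the 3-furyl member to one of 12.5 kcal/mol: the difluoromethyl member has the lower barrier, by 9.2 kcal/mol. The barriers move by -2.8 kcal/mol for the difluoromethyl member and by -3.6 kcal/mol for the 3-furyl member between the gas phase and the conductor-like model of acetonitrile; the gap, the 3-furyl member's barrier less the difluoromethyl member's, goes from +10.0 kcal/mol to +9.2 kcal/mol: a move of 0.8 kcal/mol. Across 44 counted pairs of 31 reactions in this class, the sizes of the moves have these medians: 2.4 kcal/mol for a barrier, 1.4 kcal/mol for a gap; for eight of ten gaps the move is 2.2 kcal/mol or less; 39 of the pairs have a gap that is called in the gas phase: in the conductor-like model of acetonitrile the order is kept in 34 of these, turned round in none and too close to call in 5; this pair is one of those counted. If a further pair of this class is in question, the gap in the conductor-like model of acetonitrile is usually found within 2.2 kcal/mol of the gap in the gas phase; a barrier by itself moves by 2.4 kcal/mol in the median, more than a gap (1.4 kcal/mol) but less than twice as far; how true the continuum model is lies outside these numbers. Worked on this pair: a move of 0.8 kcal/mol, within the allowance of 2.2 kcal/mol; and the order stands: the lower barrier is the difluoromethyl member's in the gas phase and in the conductor-like model of acetonitrile.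

How often such an estimate holds was counted on some computed cases of the class; for further cases it may hold less often.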